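`CC(=O)O/[CH:5]=[CH:1]/[CH:8]=[CH2:4].O=C[C:9](Br)=[CH2:7]`

I start with the ring of six reacting atoms: C5, C1, C8, C4, C7, C9. The diene is `CC(=O)O/[CH:5]=[CH:1]/[CH:8]=[CH2:4]`. Its partner is `O=C[C:9](Br)=[CH2:7]`. I trace the changes one by one. C4-C7 forms. C5-C9 forms. C8-C1 rises to a double bond. C4-C8 drops to a single bond. C1-C5 drops to a single bond. C7-C9 drops to a single bond. The acetoxy group sits on C5. Bromine and the aldehyde group sit on C9. The product is `CC(=O)O[C@@H]1C=CCC[C@@]1(Br)C=O`, a cyclohexene. The diene reacts s-cis, and the approach treated is the exo one.

Now the questions. How high is the saddle point above the two molecules? And does that height stay the same number when I change the kind of energy in which I quote it?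

I need a convention before any number: energies are given in electronic energy at ωB97M-V/def2-TZVP//B3LYP-D3(BJ)/def2-SVP in the gas phase, unless something else is named, and a barrier is counted from the separated molecules.

The bare climb comes out of the calculation as a 14.9 kcal/mol barrier in electronic energy above the separated molecules at ωB97M-V/def2-TZVP//B3LYP-D3(BJ)/def2-SVP in the gas phase. That is my reference. I move on from it one kind at a time.

I take the vibrations of the resting molecules into the count, and the computed result is a 16.7 kcal/mol barrier in electronic energy with zero-point energy above the separated molecules at ωB97M-V/def2-TZVP//B3LYP-D3(BJ)/def2-SVP in the gas phase. Here going from electronic energy to electronic energy with zero-point energy at B3LYP-D3(BJ)/def2-SVP in the gas phase raises the barrier, counted from the separated molecules, by 1.8 kcal/mol.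

The thermal terms come next. I note a 16.1 kcal/mol barrier in enthalpy above the separated molecules at ωB97M-V/def2-TZVP//B3LYP-D3(BJ)/def2-SVP in the gas phase. For this kind, going from electronic energy to enthalpy at B3LYP-D3(BJ)/def2-SVP in the gas phase raises the barrier, counted from the separated molecules, by 1.2 kcal/mol.

One kind remains, and it needs a word. The free energy of activation is the difference in free energy between the transition state and the starting molecules, and it is the quantity that enters the exponent of the rate expression. For it the calculation finds a 30.4 kcal/mol barrier in free energy (harmonic, 1 atm) above the separated molecules at ωB97M-V/def2-TZVP//B3LYP-D3(BJ)/def2-SVP in the gas phase. How does the number change at this point? According to the frequencies, going from electronic energy to free energy (harmonic, 1 atm) at B3LYP-D3(BJ)/def2-SVP in the gas phase raises the barrier, counted from the separated molecules, by 15.5 kcal/mol.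

What about the low modes? With that treatment the optimised saddle point stands at a 31.2 kcal/mol barrier in free energy (low modes after Grimme, 1 atm) above the separated molecules at ωB97M-V/def2-TZVP//B3LYP-D3(BJ)/def2-SVP in the gas phase.

What about the standard state? With the harmonic treatment I get a 28.6 kcal/mol barrier in free energy (harmonic, 1 M) above the separated molecules at ωB97M-V/def2-TZVP//B3LYP-D3(BJ)/def2-SVP in the gas phase. With both changes at once the same saddle point has a 29.3 kcal/mol barrier in free energy (low modes after Grimme, 1 M) above the separated molecules at ωB97M-V/def2-TZVP//B3LYP-D3(BJ)/def2-SVP in the gas phase.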